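Two groups are there to read off this open chain, a methyl on one alkene and a dimethyl acetal carbon, with its two methoxy groups, on the other: `COC(OC)/[CH:7]=[CH:8]/[CH2:3][CH2:6]/[CH:4]=[CH:1]/C>>COC(OC)[C@@H:7]([C@H:1](C)[CH:4]=[CH2:6])[CH:8]=[CH2:3]`. As drawn, from left to right, this step is a Cope rearrangement.

Read the reactant along the chain from the acetal end. The acetal carbon is bonded to C7, and C7 is double-bonded to C8; each of these two alkene carbons carries one hydrogen. C8 is joined to the methylene carbon C3, C3 to the methylene carbon C6, and C6 to C4. C4 is double-bonded to C1, each again with one hydrogen, and C1 also bears the methyl group. Both double bonds are drawn trans. The six carbons from C7 to C1 are the reacting atoms. C7 and C1 are the two outer alkene ends, each with a carbon substituent, and C3 and C6 are the plain methylene pair at the centre of the chain. Oxygen stands on no reacting atom: the two methoxy oxygens are bonded to the acetal carbon, which is bonded to C7.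

One sigma bond forms and one breaks. C1-C7 forms between the two outer alkene ends, and C6-C3 breaks at the centre of the chain. In the same step C8-C7 drops to a single bond and C1-C4 drops to a single bond, while C4-C6 rises to a double bond and C3-C8 rises to a double bond. At the saddle point the reacting atoms form a ring of six atoms, a chair. What is new in the product is the C1-C7 bond between two adjacent stereocentres: C7 now bears the acetal carbon and a vinyl group ending in C3, and C1 the methyl group and a vinyl group ending in C6.

Counted from the reactant at its lowest located minimum: electronic energies, gas phase, geometries from B3LYP-D3(BJ)/def2-SVP throughout. From B3LYP/def2-SVP to B3LYP-D3(BJ)/def2-SVP this step's barrier goes from 39.6 kcal/mol to 33.7 kcal/mol: by -5.9 kcal/mol. Among the 506 steps of its class computed alike the median move is -2.6 kcal/mol; between -5.0 kcal/mol and -1.6 kcal/mol lie eight of ten: this step lies under the lower end of that span. For a next step of this class computed alike: add the class's median to the barrier at B3LYP/def2-SVP and allow for 2.4 kcal/mol: so near the sum came to the barrier at B3LYP-D3(BJ)/def2-SVP in eight of ten or more of these steps. This step's own sum, 37.0 kcal/mol, misses its barrier at B3LYP-D3(BJ)/def2-SVP by 3.3 kcal/mol: more than the allowance.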